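I start from the drawing: `F[C:6]F.COC(=O)O[CH:8]=[C:7](C)C>>COC(=O)O[C@H:8]1[C:6](F)(F)[C:7]1(C)C`. The forecaster thought first of the two fluorines on C6. It reasoned that their lone pairs would donate into the empty orbital of the carbene. It concluded that this would make C6 a mild electrophile. The forecaster expected a real barrier for that reason.

I pause there and fix the drawing before going on. The step drawn here, read from left to right, is an addition of a singlet carbene to an alkene (cyclopropanation). Partner A is `F[C:6]F`, which bears C6, and partner B is `COC(=O)O[CH:8]=[C:7](C)C`, which bears C7 and C8. C6 carries its two fluorines and nothing else. C8 carries one hydrogen and an oxygen that leads on to the carbonyl group. C7 carries two methyl groups and no hydrogen. C6-C8 forms and C6-C7 forms. C8-C7 drops to a single bond. The product carries a three-membered ring. Nothing at the carbonyl end changes as drawn. That settles the atoms, and I go back to the reasoning.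

The forecaster judged partner B electron rich and strongly polarized because of the oxygen on C8. It argued that C8 would carry developing positive charge. It inferred that C7 would be the nucleophilic end. The forecaster expected C6 to approach C7 first and expected the bond to C8 to lag. It judged that the oxygen would outweigh any resistance from the two methyl groups on C7. So the C6-C7 distance at the transition state should be the shorter one, and C6-C8 should be clearly longer. The forecaster reasoned that a strongly exothermic addition of an electrophilic carbene to an electron-rich alkene would have an early transition state. It pictured the carbene still largely intact there. It expected only weak binding in the complex of the two partners. It guessed one figure for the barrier above that complex.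

I have the expectations down. Now I open the calculation, and I commit to a sequence: geometry, then bonding, then orbitals, then energy.

Along the path the bonds change in one stage. Take the bond to C8: the calculation has C6-C8 measuring 1.94 Å at the transition state. The forecast of 2.60 Å for C6-C8 is 0.66 Å longer than the calculated value. Now the bond to C7: the optimised structure has C6-C7 measuring 2.52 Å. The forecast of 2.20 Å for C6-C7 is 0.32 Å shorter than the calculated value. The guess that C6-C7 would lead and be shorter than C6-C8 does not hold. For scale, the finished ring has C6-C8 measuring 1.49 Å at the product end of the path and C6-C7 measuring 1.50 Å.

Lengths are done, and I turn to the bonding. Here the charges are IAO charges and the bond orders are of Wiberg's kind, in the IAO basis, at B3LYP-D3(BJ)/def2-SVP. The two new bonds carry a bond order of 0.46 for C6-C8 at the transition state and a bond order of 0.32 for C6-C7. The alkene bond shows a bond order of 1.41 for C8-C7. C6-C8 stands at 47% of its change in bond order, and C6-C7 stands at 31% of its change in bond order. On average the two forming bonds stand at 39% of their change in bond order. I also note a synchronicity of 0.80 at the transition state. At the transition state, C6-C7 is less advanced than C6-C8. On the place of the saddle point along the path, the blind forecast that the transition state would be early holds: the transition state is early.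

Next come the energies, and I fix their terms once. Energies are given in electronic energy at ωB97M-V/def2-TZVP//B3LYP-D3(BJ)/def2-SVP in the gas phase, unless something else is named, and a barrier is counted from the complex of the two partners.

I begin with the orbitals of each partner. Partner A offers the HOMO of partner A at -8.2 eV at B3LYP-D3(BJ)/def2-SVP and the LUMO of partner A at -2.4 eV at B3LYP-D3(BJ)/def2-SVP. Partner B offers the HOMO of partner B at -6.4 eV at B3LYP-D3(BJ)/def2-SVP and the LUMO of partner B at 0.2 eV at B3LYP-D3(BJ)/def2-SVP. The gap from the HOMO of partner A to the LUMO of partner B at B3LYP-D3(BJ)/def2-SVP, 8.4 eV, is larger than the gap from the HOMO of partner B to the LUMO of partner A at B3LYP-D3(BJ)/def2-SVP, 4.0 eV. What moves between the partners? Partner A has taken up 0.18 e of charge at the transition state, and partner B has given up 0.18 e of charge at the transition state.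

Each partner pays a price to reach this geometry. The electronic distortion energy of partner A at B3LYP-D3(BJ)/def2-SVP in the gas phase, 1.4 kcal/mol, is smaller than that of partner B, 7.3 kcal/mol. Between the two shapes the calculation finds an electronic interaction energy of -9.0 kcal/mol between the two distorted partners at the transition state at B3LYP-D3(BJ)/def2-SVP in the gas phase.

Two heights remain, and I take the end of the path before the climb. Across the path the computed result is a -41.8 kcal/mol reaction energy in electronic energy between the minima at the two ends of the path at ωB97M-V/def2-TZVP//B3LYP-D3(BJ)/def2-SVP in the gas phase. The step itself faces a barrier in electronic energy above the complex of the two partners at ωB97M-V/def2-TZVP//B3LYP-D3(BJ)/def2-SVP in the gas phase that comes to 10.3 kcal/mol. The blind forecast of 8.0 kcal/mol for the barrier in electronic energy above the complex of the two partners at ωB97M-V/def2-TZVP//B3LYP-D3(BJ)/def2-SVP in the gas phase lies 2.3 kcal/mol under the calculated value.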